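`C[C:8](C)=[CH:7]N.C=[C:6](C)[NH:9]N`

C6-C7 and N9-C8 have to be made and N9-C6 broken in `C[C:8](C)=[CH:7]N.C=[C:6](C)[NH:9]N>>C=[C:6](C)[C@@H:7](N)[C:8](C)(C)[NH:9]N`. A carbon-carbon bond forms, a carbon-nitrogen bond forms, a carbon-nitrogen bond breaks and a carbon-carbon double bond becomes a single bond: this pattern the step shares with the other members of its class, steps that start from two molecules, all from a public data set, all recomputed alike. Of a structure only the changing bonds, and which of them have an atom in common, decide on membership; 10 non-hydrogen atoms is the largest member's size.

One partner is an amino-substituted alkene. Its C8 carries two methyl groups and is doubly bonded to C7, and C7 carries one hydrogen and an amino group. The other partner is a substituted hydrazine. Its N9 carries one hydrogen and a terminal amino group, and its remaining bond goes to C6. C6 is itself an alkene carbon, carrying a methyl group and a double bond to a terminal methylene carbon. Neither molecule bears a formal charge.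

The reacting atoms are two from each partner: C7 and C8 from the alkene, C6 and N9 from the hydrazine. The carbon pair C7 and C8 enters between C6 and N9. N9-C6 breaks, C6 takes up C7, N9 takes up C8, and C8-C7 drops to a single bond. At the saddle point the reacting atoms C6, C7, C8 and N9 form a ring of four atoms.

New in the product are C6-C7 and N9-C8. C6 now bears C7 in place of N9. C7 bears C6, C8, its amino group and one hydrogen, and it is a stereocentre, drawn with one defined configuration. C8 bears its two methyl groups, C7 and N9.

Both barriers are electronic energies in the gas phase, counted from the separated molecules, on geometries from B3LYP-D3(BJ)/def2-SVP. From B3LYP-D3(BJ)/def2-SVP to ωB97M-V/def2-TZVP this step's barrier goes from 57.2 kcal/mol to 60.0 kcal/mol: by +2.8 kcal/mol. In its class, 217 steps computed alike, the same change comes to +3.7 kcal/mol in the median and to between +2.1 kcal/mol and +5.5 kcal/mol in eight of ten: this step lies inside that span. What carries over to a next step computed alike is the barrier at B3LYP-D3(BJ)/def2-SVP plus the class's median, with an allowance of 1.8 kcal/mol, as an estimate of the barrier at ωB97M-V/def2-TZVP: eight of ten or more of the counted steps lay inside. Left as it stands, this step's 57.2 kcal/mol at B3LYP-D3(BJ)/def2-SVP lies 2.8 kcal/mol from its barrier at ωB97M-V/def2-TZVP; with the median added the sum reads 60.9 kcal/mol and misses by 0.9 kcal/mol: within the allowance. This step belongs to the 217 steps counted.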